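The ring of atoms in which the bonds change has five members at the saddle point, and the reaction as drawn shows which atoms they are: `C/[N:4]=[N+:2](\C)[N-:3]C.C1[CH:8]=[CH:1]1>>C[N:4]1[N:2](C)[N:3](C)[C@H:1]2C[C@@H:8]12`. The step drawn here, read from left to right, is a 1,3-dipolar cycloaddition of an azimine to an alkene.

What are the two molecules? The azimine is a chain of three nitrogens, N4, N2 and N3, with a methyl group on each. N4 is doubly bonded to N2, N2 carries a formal plus charge and N3 a formal minus charge. The alkene is cyclopropene: C1 and C8 are doubly bonded, each bears one hydrogen, and a methylene group joins them in a three-membered ring.

Which bonds change? Two bonds form, N4-C8 and N3-C1. N4-N2 drops to a single bond, and C8-C1 drops to a single bond.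

What is new in the product? A new ring of three nitrogens and two carbons is fused to the three-membered ring along C8-C1. Its nitrogens carry no formal charge, and each has three single bonds.

In this class two molecules meet at the saddle point; level, geometries and harmonic frequencies: B3LYP-D3(BJ)/def2-SVP, gas phase; both barriers count from the separated molecules. The energy that vibrations keep at absolute zero, the zero-point energy, differs between starting point and saddle point: that difference is added to the electronic barrier. In electronic energy the barrier is 8.4 kcal/mol, with zero-point energy 9.6 kcal/mol: this step's correction comes to +1.2 kcal/mol. In the 198 steps counted for this class the median correction is +1.6 kcal/mol, four in five from +1.2 kcal/mol to +2.0 kcal/mol; this step's correction lies at the lower end of that range. The rule to carry over: electronic barrier plus 1.6 kcal/mol gives the barrier with zero-point energy, within 0.4 kcal/mol for at least four in five counted steps. Tried on this step: 8.4 kcal/mol and 1.6 kcal/mol add up to 10.0 kcal/mol; the calculation gives 9.6 kcal/mol: 0.4 kcal/mol off, inside the margin.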